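`C[CH2:4][C@@H:2](N)[C@H:9](C)[O:3]N`

The ring of reacting atoms at the saddle point has four members, C2, C4, C9 and O3, in the step `C[CH2:4][C@@H:2](N)[C@H:9](C)[O:3]N>>C[CH2:4][C@H:9](C)[C@@H:2](N)[O:3]N`. A class here gathers steps in which the same bonds change; in this step a carbon-carbon bond forms, a carbon-oxygen bond forms, a carbon-carbon bond breaks and a carbon-oxygen bond breaks; its fellow members are steps that start from one molecule, from two public data sets, recomputed here. The class takes in which changing bonds share an atom and leaves out all else in a structure; in size the members go up to 10 non-hydrogen atoms. The reactant is an open-chain molecule built on two neighbouring stereocentres, C2 and C9. C2 carries a hydrogen, an amino group and an ethyl group, attached through its methylene carbon C4. C9 carries a hydrogen, a methyl group and the oxygen O3, and O3 is bonded in turn to the nitrogen of a second amino group, which makes an aminooxy group on C9. Two bonds break in this step: C2-C4 breaks, detaching the ethyl group from C2, and C9-O3 breaks, detaching the aminooxy group from C9. Two bonds form: C9-C4 forms and C2-O3 forms. In the product the ethyl group stands on C9, next to the methyl group there, and the aminooxy group stands on C2, which now bears both a nitrogen and an oxygen.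

Measured from the minimum at the reactant end of the path, the two barriers share one level, B3LYP-D3(BJ)/def2-SVP in the gas phase, which also gave geometries and harmonic frequencies; in this class one molecule passes through the saddle point. The energy that vibrations keep at absolute zero, the zero-point energy, differs between starting point and saddle point: that difference is added to the electronic barrier. This step's barrier is 87.9 kcal/mol in electronic energy and 83.2 kcal/mol with zero-point energy: a correction of -4.7 kcal/mol. Among 92 steps of this class the correction runs from -5.2 kcal/mol to -3.1 kcal/mol in four cases of five, with -4.3 kcal/mol as its median; the step told here lies inside that range. To estimate a further step of this class, take 4.3 kcal/mol off its electronic barrier and expect to be within 1.2 kcal/mol, as for at least four in five counted steps. What the median correction gives here, 83.6 kcal/mol, misses the computed 83.2 kcal/mol by 0.4 kcal/mol: inside the margin.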